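What barrier and what lengths at the saddle point belong to this step: `c1ccc2c(c1)[nH]c(C)c2C1CC[C@@H]([N:7](Cc2ccc(OCC(=O)NO)cc2)CCC[CH2:2][Br:1])CC=1>>c1ccc2c(c(c(C)[nH]2)C2=CC[C@H]([N+:7]3(Cc4ccc(cc4)OCC(=O)NO)CCC[CH2:2]3)CC2)c1.[Br-:1]`?

The forecaster thought that the lone pair of N7 would attack C2 from the back side and push bromide out. The step is a displacement of bromide by an amine of the same chain, which closes a ring. Read off the drawing, N7 carries a benzyl group, a cyclohexenyl ring and a four-carbon chain that ends in C2, which bears Br1. N7-C2 forms and C2-Br1 breaks. The neutral reactant gives two products: a cation with a five-membered ring around a positive nitrogen, and a bromide ion.

Now let us follow the reasoning toward a barrier. The forecaster argued that separating these charges in the gas phase would be costly. It expected this cost to dominate the barrier. It reasoned that the tether would hold N7 near C2 and that bromide would leave readily. The forecaster concluded that the barrier should lie under those of small intermolecular cases, but the charge separation should still weigh against that gain.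

The same thought would shape the geometry. The forecaster expected a late transition state because substantial charge transfer would be needed before the energy could turn over. It expected the carbon-bromine bond to be strongly stretched there, and the nitrogen-carbon bond should be well developed while staying longer than in the product.

Let us turn to the calculation. Coordinates and energies were computed with the neural network potential OrbMol v2. Barriers start from the reactant-side minimum, as gas-phase electronic energy. This step has a barrier of 25.1 kcal/mol; the blind guess of 25.0 kcal/mol for the barrier came out 0.1 kcal/mol too low. For the overall step, the computation gives a reaction energy of 0.5 kcal/mol, from one end of the path to the other, with the products together as an ion pair. The path began from a single initial conformer.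

And what of the two changing bonds at the saddle point? The bond orders are Wiberg values, computed with GFN2-xTB. Here the computation finds N7-C2 with a bond order of 0.32 in the transition state and C2-Br1 with a bond order of 0.55. By these bond orders, the transition state lies earlier than the forecaster expected.

Now take the lengths, beginning with the forming bond. The computed structures show an N7-C2 length of 1.53 Å at the end of the path. Against that stands an N7-C2 distance of 2.06 Å at the saddle, and the guess of 2.05 Å for N7-C2 lay 0.01 Å too short.

The breaking bond comes next. The optimised structures give a C2-Br1 length of 1.95 Å at the start of the path. Beside it stands a C2-Br1 distance of 2.50 Å in the transition state, and the forecast of 2.60 Å for C2-Br1 turned out 0.10 Å too long. The potential was built to copy ωB97M-V/def2-TZVPD. The uphill reaction energy belongs to the gas phase. A polar solvent stabilises the ammonium and bromide ions, and there such a ring closure runs downhill.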